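I start with what is drawn: `C(CC[CH:9]=[CH2:5])C/[CH:6]=[CH:7]/[CH:1]=[CH2:4]`. C4, C1, C7 and C6 make a conjugated diene with a free methylene end at C4. C9 and C5 make a terminal alkene. A chain of four methylene groups ties C6 to C9. Nothing but hydrogen and that chain sits on the reacting carbons.

Now the bonds. C4-C5 forms. C6-C9 forms. C1-C7 rises to a double bond. C4-C1 drops to a single bond, C7-C6 drops to a single bond, and C5-C9 drops to a single bond. Two six-membered rings result, sharing C6 and C9, and the product is `C1CC[C@@H:9]2[C@H:6](C1)[CH:7]=[CH:1][CH2:4][CH2:5]2`. The transition state has the cis shape.

How high should the climb be? The forecaster reasoned that neither partner carries a substituent that would change the electronics. It reasoned that the chain should be long enough to let the two ends meet comfortably. The barrier was therefore expected to lie near that of a plain diene with a plain alkene, and arranging the chain might add a bit.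

What of the reaction energy? The forecaster reasoned that trading two pi bonds for two sigma bonds should release a lot of energy. It expected the cis fusion to take some of that release back.

I need a convention before any energy: the level is ωB97M-V/def2-TZVP//B3LYP-D3(BJ)/def2-SVP in the gas phase and the energies are given in electronic energy, unless something else is named; a barrier is counted from the reactant at its lowest located minimum. For the climb, the calculation gives a barrier of 26.1 kcal/mol in electronic energy above the reactant at its lowest located minimum at ωB97M-V/def2-TZVP//B3LYP-D3(BJ)/def2-SVP in the gas phase. The blind forecast of 25.0 kcal/mol for the barrier in electronic energy above the reactant at its lowest located minimum at ωB97M-V/def2-TZVP//B3LYP-D3(BJ)/def2-SVP in the gas phase came out 1.1 kcal/mol too low, which counts as a hit. The calculation also gives a reaction energy of -42.4 kcal/mol in electronic energy between the separate, relaxed molecules of the two sides at ωB97M-V/def2-TZVP//B3LYP-D3(BJ)/def2-SVP in the gas phase. The blind forecast of -40.0 kcal/mol for the reaction energy in electronic energy between the separate, relaxed molecules of the two sides at ωB97M-V/def2-TZVP//B3LYP-D3(BJ)/def2-SVP in the gas phase came out 2.4 kcal/mol too high.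

Next I keep the geometry and change the level. According to the calculation, the same saddle point gives a barrier in electronic energy above the reactant at its lowest located minimum in the gas phase of 20.4 kcal/mol at B3LYP-D3(BJ)/def2-SVP, 22.6 kcal/mol at M06-2X/def2-SVP, 18.7 kcal/mol at PBE0-D3(BJ)/def2-SVP and 26.1 kcal/mol at ωB97M-V/def2-TZVP. Against the geometry's own level, going from B3LYP-D3(BJ)/def2-SVP to M06-2X/def2-SVP//B3LYP-D3(BJ)/def2-SVP, in electronic energy in the gas phase, raises the barrier by 2.1 kcal/mol. The other way, going from B3LYP-D3(BJ)/def2-SVP to PBE0-D3(BJ)/def2-SVP//B3LYP-D3(BJ)/def2-SVP, in electronic energy in the gas phase, lowers the barrier by 1.7 kcal/mol.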